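`CC(C)[C:8]#[C:9][CH2:1][O:6][S@:5](C)=O`

An isopropyl group sits on C8 of the alkyne and a methylene carbon, C1, sits on C9 in `CC(C)[C:8]#[C:9][CH2:1][O:6][S@:5](C)=O>>CC(C)[C:8](=[C:9]=[CH2:1])[S@@:5](C)(=O)=[O:6]`; C1 carries O6, which links it to S5, and S5 bears a methyl group and one doubly bound oxygen atom. As drawn, from left to right, this step is a [2,3] rearrangement of a propargyl sulfinate to an allenyl sulfone. The molecule on the product side is an allene that bears a sulfone: C8, C9 and C1 form a chain of two cumulated double bonds, with C1 as the methylene end. C8 carries the isopropyl group and S5. In the product S5 has four partners: C8, the methyl group, O6 and the other oxygen atom, with both oxygen atoms drawn doubly bound. C8-S5 forms, between the carbon that carries the isopropyl group and the sulfur atom. C1-O6 breaks, which parts the methylene carbon from its oxygen atom. C9-C1 rises to a double bond, O6-S5 rises to a double bond, and C8-C9, a triple bond in the reactant, is a double bond in the product. The atoms C8, C9, C1, O6 and S5 form a ring of five atoms at the transition state. Electronic energies in the gas phase are used throughout; a reaction energy is the difference between the reactant and the product, each at its lowest located minimum; both levels are run on one set of geometries, from B3LYP-D3(BJ)/def2-SVP. For this step the calculation gives a reaction energy of 4.8 kcal/mol at B3LYP/def2-SVP and of 0.6 kcal/mol at B3LYP-D3(BJ)/def2-SVP; the shift is -4.2 kcal/mol. In this class, with 78 steps counted, the shift has its median at -2.6 kcal/mol; -4.3 kcal/mol to -0.1 kcal/mol holds eight of ten; this step, one of those counted, lies inside that span. For a further step in this class, the class's rule gives its reaction energy at B3LYP-D3(BJ)/def2-SVP as the one at B3LYP/def2-SVP less 2.6 kcal/mol, with a margin of 2.5 kcal/mol (how far the span above reaches from its median); what the margin covers is the shift's spread among the counted steps, not the error of either level. For this step the rule yields 4.8 kcal/mol less 2.6 kcal/mol, that is 2.2 kcal/mol; the value computed at B3LYP-D3(BJ)/def2-SVP is 0.6 kcal/mol; the difference, 1.6 kcal/mol, is inside the margin. A basis as small as def2-SVP describes oxidised sulfur poorly. For steps of this kind the more reliable ωB97M-V/def2-TZVP puts the reaction energy about 12 kcal/mol lower than B3LYP-D3(BJ)/def2-SVP does, which would make it about -11 kcal/mol for this step. In electronic energy the step is therefore downhill, not uphill.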